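`N#[C:7][CH:9](N)[NH:3][N:2]=O`

Start with what sits on the reacting atoms. C9 is a saturated carbon bearing one hydrogen, an amino group, the cyano group through its carbon C7, and N3. It has four different substituents, and the drawing gives it no configuration. N3 bears one hydrogen and is joined to N2, the nitrogen of a nitroso group, which is double bonded to its oxygen. C7 is triple bonded to the cyano nitrogen. The step as drawn: `N#[C:7][CH:9](N)[NH:3][N:2]=O>>[H]/[N:3]=[CH:9]\N.N#[C:7][N:2]=O`. By its class are meant the steps of two public data sets, computed anew, that share its pattern of bonds formed, broken and changed in order between the same elements.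

One neutral molecule, `N#[C:7][CH:9](N)[NH:3][N:2]=O`, gives two neutral molecules, `[H]/[N:3]=[CH:9]\N` and `N#[C:7][N:2]=O`. No formal charge is drawn on any of the three. Four bonds change, all among C7, C9, N3 and N2: one forms, two break, and one changes order. C9-C7 breaks, which takes the cyano group off C9. N3-N2 breaks, which takes the nitroso group off N3. N2-C7 forms, joining the cyano carbon to the nitroso nitrogen. C9-N3 rises to a double bond. C9 now bears its hydrogen, the amino group and the doubly bonded N3, and N3 bears its hydrogen: this product is formamidine. C7 now bears N2 and its triple bond, and N2 bears its oxygen: this product is nitrosyl cyanide. As drawn, each hydrogen stays on its own atom, and the bonds to the amino group, the cyano nitrogen and the oxygen stay as they are. At the saddle point, C7, C9, N3 and N2 form a ring of four atoms.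

The geometries come from B3LYP-D3(BJ)/def2-SVP; the barriers, electronic energies in the gas phase, count from the minimum at the reactant end of the path. -1.0 kcal/mol: by so much this step's barrier moves from B3LYP/def2-SVP, 52.2 kcal/mol, to B3LYP-D3(BJ)/def2-SVP, 51.2 kcal/mol. Its class, 48 steps computed alike, has a median of -0.7 kcal/mol for that change, with eight of ten from -1.4 kcal/mol to 0.0 kcal/mol: this step lies inside that span. For a next step of this class computed alike: add the class's median to the barrier at B3LYP/def2-SVP and allow for 0.7 kcal/mol: in eight of ten or more of these steps the sum lay that near the barrier at B3LYP-D3(BJ)/def2-SVP. For this step too the sum came within the allowance: 51.5 kcal/mol, 0.3 kcal/mol from its barrier at B3LYP-D3(BJ)/def2-SVP; with nothing added the two barriers lie 1.0 kcal/mol apart; this step is one of the 48 steps counted.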